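I start with the bonds to be made and broken in `C1CC1[N+:4](=[CH2:9])[O-:3].O=[N+]([O-])[C:5]1=[CH:6]CCC1>>O=[N+]([O-])[C@:5]12CCC[C@H:6]1[CH2:9][N:4](C1CC1)[O:3]2`. C9-C6 forms. O3-C5 forms. C9-N4 drops to a single bond. C6-C5 drops to a single bond. C5 carries the nitro group. C5 and C6 belong to a ring of five carbons. N4 carries the cyclopropyl group, and C9 is a methylene end.

The step drawn here, read from left to right, is a 1,3-dipolar cycloaddition of a nitrone to an alkene. The ring that holds the reacting double bond sits under the dipole's middle atom, and the group on that ring's reacting carbon points away from that atom.

I fix the structures next. The saddle point and the minima on both sides were optimised at B3LYP-D3(BJ)/def2-SVP, and the reacting atoms at that saddle point form a ring of five atoms. Every other level I use is a single point on those structures.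

Three questions stand open. How high is the barrier at the geometry's own level? How far does the number differ from one level to another? What does the reaction energy come to at each level?

What follows is electronic energy at B3LYP-D3(BJ)/def2-SVP in the gas phase, with each barrier counted from the separated molecules, wherever nothing else is named.

I take the differences before any barrier. I begin with the dispersion term itself. At B3LYP-D3(BJ)/def2-SVP, in electronic energy, the D3(BJ) dispersion term lowers the barrier, counted from the separated molecules, by 9.2 kcal/mol. Next I change the basis set alone. Set against B3LYP-D3(BJ)/def2-SVP, B3LYP-D3(BJ)/6-31G(d)//B3LYP-D3(BJ)/def2-SVP moves the barrier, counted from the separated molecules, by 0.2 kcal/mol: the two values count as about the same; both barriers are in electronic energy in the gas phase. Now I turn to two levels that share one functional and differ in basis set. Set against B3LYP-D3(BJ)/def2-SVP, ωB97X-D/6-311+G(d,p)//B3LYP-D3(BJ)/def2-SVP raises the barrier, counted from the separated molecules, by 5.1 kcal/mol; both barriers are in electronic energy in the gas phase. Then I take the second of that pair. Set against B3LYP-D3(BJ)/def2-SVP, ωB97X-D/def2-TZVP//B3LYP-D3(BJ)/def2-SVP raises the barrier, counted from the separated molecules, by 7.7 kcal/mol; both barriers are in electronic energy in the gas phase. One level remains, with another functional on the basis set of the geometry's own level. Set against B3LYP-D3(BJ)/def2-SVP, PBE0-D3(BJ)/def2-SVP//B3LYP-D3(BJ)/def2-SVP lowers the barrier, counted from the separated molecules, by 1.6 kcal/mol; both barriers are in electronic energy in the gas phase.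

Now the barriers themselves, in that order. The geometry's own level has a barrier of 2.2 kcal/mol in electronic energy above the separated molecules at B3LYP-D3(BJ)/def2-SVP in the gas phase. Taking the dispersion term away leaves a barrier of 11.4 kcal/mol in electronic energy above the separated molecules at B3LYP/def2-SVP//B3LYP-D3(BJ)/def2-SVP in the gas phase. The change of basis set brings a barrier of 2.4 kcal/mol in electronic energy above the separated molecules at B3LYP-D3(BJ)/6-31G(d)//B3LYP-D3(BJ)/def2-SVP in the gas phase. The pair of levels opens with a barrier of 7.3 kcal/mol in electronic energy above the separated molecules at ωB97X-D/6-311+G(d,p)//B3LYP-D3(BJ)/def2-SVP in the gas phase. It closes with a barrier of 9.9 kcal/mol in electronic energy above the separated molecules at ωB97X-D/def2-TZVP//B3LYP-D3(BJ)/def2-SVP in the gas phase. The remaining level comes with a barrier of 0.6 kcal/mol in electronic energy above the separated molecules at PBE0-D3(BJ)/def2-SVP//B3LYP-D3(BJ)/def2-SVP in the gas phase. Its second number is a barrier of 9.8 kcal/mol in electronic energy above the complex of the two partners at PBE0-D3(BJ)/def2-SVP//B3LYP-D3(BJ)/def2-SVP in the gas phase. One caution: in a basis of this size each partner borrows the other's basis functions once the two are close, which lowers the complex and the transition state by a few kcal/mol against the separated molecules (basis-set superposition).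

That leaves the two ends of the step, in the order I have kept so far. I begin with a reaction energy that comes to -37.3 kcal/mol in electronic energy between the separate, relaxed molecules of the two sides at B3LYP-D3(BJ)/def2-SVP in the gas phase. With the dispersion term taken away, I note a reaction energy that comes to -28.6 kcal/mol in electronic energy between the separate, relaxed molecules of the two sides at B3LYP/def2-SVP//B3LYP-D3(BJ)/def2-SVP in the gas phase. The change of basis set brings a reaction energy that comes to -37.7 kcal/mol in electronic energy between the separate, relaxed molecules of the two sides at B3LYP-D3(BJ)/6-31G(d)//B3LYP-D3(BJ)/def2-SVP in the gas phase. The pair of levels opens with a reaction energy that comes to -39.7 kcal/mol in electronic energy between the separate, relaxed molecules of the two sides at ωB97X-D/6-311+G(d,p)//B3LYP-D3(BJ)/def2-SVP in the gas phase. It closes with a reaction energy that comes to -37.5 kcal/mol in electronic energy between the separate, relaxed molecules of the two sides at ωB97X-D/def2-TZVP//B3LYP-D3(BJ)/def2-SVP in the gas phase. I finish with a reaction energy that comes to -44.3 kcal/mol in electronic energy between the separate, relaxed molecules of the two sides at PBE0-D3(BJ)/def2-SVP//B3LYP-D3(BJ)/def2-SVP in the gas phase.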